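Look at the groups around the reacting atoms in this step: `C[Si](C)(C)C[CH2:2][CH2:3][S@:9](C)=[O:6]>>C[S:9][OH:6].C[Si](C)(C)C[CH:2]=[CH2:3]`. As drawn, from left to right, this step is a sulfoxide syn elimination. What does the left side hold? You have a single molecule, `C[S@:9](=[O:6])[CH2:3][CH2:2]C[Si](C)(C)C`, a chain of three methylene carbons with the sulfinyl group at one end and the trimethylsilyl group at the other. C3 is the methylene bonded to S9, and S9 carries O6 and a methyl group and is drawn as a stereocentre. C2 is the next methylene along the chain, and H2 is one of its two hydrogens. And the right side? There you find two molecules. One is `C[S:9][OH:6]`, methanesulfenic acid, in which O6 carries the former H2. The other is `[CH2:3]=[CH:2]C[Si](C)(C)C`, allyltrimethylsilane, with C2 and C3 as its alkene carbons. On the right S9 has two neighbours and carries no stereo mark. Which bond is new? H2-O6 forms. Which bonds are gone? H2-C2 breaks and C3-S9 breaks. What happens between the two carbons? C2-C3 rises to a double bond. The sulfur-oxygen bond is drawn double on the left and single on the right.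

Energies, geometries and harmonic frequencies alike come from B3LYP-D3(BJ)/def2-SVP, gas phase; each reaction energy is the difference between the separate, relaxed molecules of the two sides: what the product side has, less what the reactant side has; in this class one molecule becomes two. The correction of this step is -3.5 kcal/mol: its reaction energy is 10.9 kcal/mol in electronic energy and 7.4 kcal/mol with zero-point energy. The correction is a change in zero-point energy, the energy that every vibration keeps even at absolute zero: where one molecule splits, some of its vibrations turn into translation and rotation of the two parts, which takes from the product side's zero-point energy. Over all 8,144 computed steps in which one molecule becomes two, whatever their class, none larger than 24 non-hydrogen atoms, the middle one of the corrections is -3.8 kcal/mol; four in five stay between -5.0 kcal/mol and -2.4 kcal/mol; for any such step of a class not counted here: take 3.8 kcal/mol off its electronic reaction energy; margin 1.4 kcal/mol. Narrowed to this class (93 counted steps) the median correction is -2.9 kcal/mol and four in five fall between -3.2 kcal/mol and -2.5 kcal/mol; the step told here stands under that range. The class's rule gives a further step's reaction energy with zero-point energy as its electronic reaction energy less 2.9 kcal/mol, give or take 0.4 kcal/mol, as far as that range reaches from the median; such a margin covers the correction alone and says nothing of how accurate either reaction energy is. On this step the coarser rule gives 7.1 kcal/mol against 7.4 kcal/mol computed: 0.3 kcal/mol apart, inside the coarser rule's margin of 1.4 kcal/mol. Worked with the class's median, 10.9 kcal/mol less 2.9 kcal/mol comes to 8.0 kcal/mol, 0.6 kcal/mol from the computed 7.4 kcal/mol, outside the class's margin of 0.4 kcal/mol; of the two the rule by the count of molecules lands nearer.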